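What stands around the reacting atoms in `CN(C)C(=O)[C@@H:3]([CH3:5])[O:9][CH:6]=[O:2]`? C3 carries three groups: the dimethylamide carbonyl, the methyl group C5 with its hydrogen H5, and the formate oxygen O9. O9 is bonded to the formyl carbon C6, and C6 holds the carbonyl oxygen O2. The products are `C=CC(=O)N(C)C` and `O=CO`, so the formate leaves as formic acid and an alkene remains next to the amide.

Which bonds have to change for that? H5-C5 breaks and C3-O9 breaks, while H5-O2 forms. C5-C3 rises to a double bond. Within the formate, O9-C6 rises to a double bond and C6-O2 drops to a single bond. At the saddle point the reacting atoms H5, C5, C3, O9, C6 and O2 form a ring of six atoms, with the amide carbonyl group s-cis to the forming C5-C3 double bond.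

How high is the barrier of this elimination, and how does the number depend on the level at which it is evaluated? Before any energy can be read, its convention has to be known: the level is B3LYP-D3(BJ)/def2-SVP in the gas phase and the energies are given in electronic energy, unless something else is named; a barrier is counted from the reactant at its lowest located minimum. The saddle point and the minima on both sides were optimised at that level, and every other level is a single point on those structures.

What does a change of basis set with the dispersion term left out do? In the calculation, going from B3LYP-D3(BJ)/def2-SVP to B3LYP/6-31G(d)//B3LYP-D3(BJ)/def2-SVP, in electronic energy in the gas phase, raises the barrier, counted from the reactant at its lowest located minimum, by 2.8 kcal/mol. And with the dispersion term kept? Here going from B3LYP-D3(BJ)/def2-SVP to B3LYP-D3(BJ)/6-31G(d)//B3LYP-D3(BJ)/def2-SVP, in electronic energy in the gas phase, raises the barrier, counted from the reactant at its lowest located minimum, by 2.4 kcal/mol. What about another functional in the geometry's own basis set? For that step, going from B3LYP-D3(BJ)/def2-SVP to PBE0-D3(BJ)/def2-SVP//B3LYP-D3(BJ)/def2-SVP, in electronic energy in the gas phase, raises the barrier, counted from the reactant at its lowest located minimum, by 2.6 kcal/mol. With the triple-zeta basis set, going from B3LYP-D3(BJ)/def2-SVP to PBE0-D3(BJ)/def2-TZVP//B3LYP-D3(BJ)/def2-SVP, in electronic energy in the gas phase, raises the barrier, counted from the reactant at its lowest located minimum, by 2.4 kcal/mol. For the remaining level, going from B3LYP-D3(BJ)/def2-SVP to ωB97M-V/def2-TZVP//B3LYP-D3(BJ)/def2-SVP, in electronic energy in the gas phase, raises the barrier, counted from the reactant at its lowest located minimum, by 5.7 kcal/mol.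

What are the barriers themselves? Computed level by level, with the saddle point and the minima on both sides kept as optimised at B3LYP-D3(BJ)/def2-SVP, the barrier in electronic energy above the reactant at its lowest located minimum in the gas phase comes to 46.6 kcal/mol at B3LYP-D3(BJ)/def2-SVP, 49.4 kcal/mol at B3LYP/6-31G(d), 49.0 kcal/mol at B3LYP-D3(BJ)/6-31G(d), 49.2 kcal/mol at PBE0-D3(BJ)/def2-SVP, 49.0 kcal/mol at PBE0-D3(BJ)/def2-TZVP and 52.3 kcal/mol at ωB97M-V/def2-TZVP.

Where do the separated products lie relative to the reactant? At the geometry's own level the elimination has a 21.3 kcal/mol reaction energy in electronic energy between the separate, relaxed molecules of the two sides at B3LYP-D3(BJ)/def2-SVP in the gas phase. The next level gives a 19.6 kcal/mol reaction energy in electronic energy between the separate, relaxed molecules of the two sides at B3LYP/6-31G(d)//B3LYP-D3(BJ)/def2-SVP in the gas phase. With the dispersion term there is a 24.4 kcal/mol reaction energy in electronic energy between the separate, relaxed molecules of the two sides at B3LYP-D3(BJ)/6-31G(d)//B3LYP-D3(BJ)/def2-SVP in the gas phase. Then comes a 24.3 kcal/mol reaction energy in electronic energy between the separate, relaxed molecules of the two sides at PBE0-D3(BJ)/def2-SVP//B3LYP-D3(BJ)/def2-SVP in the gas phase. After it stands a 20.0 kcal/mol reaction energy in electronic energy between the separate, relaxed molecules of the two sides at PBE0-D3(BJ)/def2-TZVP//B3LYP-D3(BJ)/def2-SVP in the gas phase. The series closes with a 19.0 kcal/mol reaction energy in electronic energy between the separate, relaxed molecules of the two sides at ωB97M-V/def2-TZVP//B3LYP-D3(BJ)/def2-SVP in the gas phase.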